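Which bonds have to be made and broken in this step: `C=CC[N+:1](=[CH2:4])[O-:2].c1ccc([C:8]#[CH:9])nc1>>C=CC[N:1]1[CH2:4][C:8](c2ccccn2)=[CH:9][O:2]1`?

Two bonds have to be made, C4-C8 and O2-C9, and each joins one molecule to the other. Two multiple bonds give way: C4-N1 drops to a single bond, and C8-C9 changes from a triple to a double bond.

As drawn, from left to right, this step is a 1,3-dipolar cycloaddition of a nitrone to an alkyne.

Start with the nitrone on the left. N1 carries a formal positive charge and O2 a formal negative charge. N1 has three neighbours: O2, the methylene carbon C4 and the allyl group, a three-carbon chain that ends in a terminal double bond.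

The alkyne is a pyridine ring with a two-carbon arm on the ring carbon next to the ring nitrogen. C8 is the inner carbon of that arm and bears the pyridine ring. C9 is the end of the arm and bears one hydrogen.

On the right stands one neutral molecule, built around a five-membered ring of N1, C4, C8, C9 and O2. Both formal charges are gone, and N1 now has three single bonds. C4 is a methylene carbon between N1 and C8, and C9 bears its hydrogen and O2.

A reaction energy is the difference between the separate, relaxed molecules of the two sides; the geometries come from B3LYP-D3(BJ)/def2-SVP and stay the same at both levels; the comparison is of electronic energies in the gas phase.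

This step's reaction energy reads -48.2 kcal/mol at B3LYP/def2-SVP and -55.6 kcal/mol at B3LYP-D3(BJ)/def2-SVP: the reaction energy shifts by -7.4 kcal/mol.

Among the 416 steps counted for this class, shifts run from -8.7 kcal/mol to -5.4 kcal/mol in eight cases of ten, with a median of -6.9 kcal/mol; among those counted, this step lies inside that span.

As to a further step of the class, the class's rule gives that step's reaction energy at B3LYP-D3(BJ)/def2-SVP as the one at B3LYP/def2-SVP less 6.9 kcal/mol, allowing 1.8 kcal/mol, as far as that span reaches from the median; the margin is on the shift between the two levels alone, not on how accurate either level is.

Applied to this step, the rule turns -48.2 kcal/mol into -55.1 kcal/mol (less 6.9 kcal/mol), against -55.6 kcal/mol at B3LYP-D3(BJ)/def2-SVP; the two values lie 0.5 kcal/mol apart, inside the margin.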